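Notes to self on the one-three shift in `[H]/N=[C:1](\N)[NH:7][C:5](N)=[O:3]`. Start with what sits around the reacting atoms. C1 is an amidine-type carbon: it carries an imine nitrogen with one hydrogen, an amino group, and the bridging nitrogen N7. N7 keeps one hydrogen and is also bonded to C5. C5 is the carbonyl carbon of a urea unit, with its own amino group and a double bond to O3. The product is `[H]/N=[C:1](\N)[O:3]/[C:5](N)=[N:7]/[H]`. There C1 hangs on O3, and C5 is drawn with a double bond to N7, which still bears its hydrogen.

Bookkeeping, read off the drawings. C1-O3 forms. N7-C1 breaks. N7-C5 rises to a double bond. C5-O3 drops to a single bond. The reacting atoms C1, N7, C5 and O3 make a ring of four atoms at the transition state.

What would one expect from the structures alone? The forecaster reasoned that a four-centre migration should be costly. It reasoned that the delocalisation of the N7 lone pair toward O3 would have to be undone and rebuilt in the opposite sense. The forecaster thought the two nitrogen substituents on C1 could steady partial positive character there, and that this should take something off the cost. It still expected the geometry of the small ring to set the price. The forecaster judged that the product should lie above the reactant, so it expected a late transition state. On the sequence, it expected the bond from C1 to nitrogen to stretch first and the bond to oxygen to close afterwards. The forecaster assumed that both changes would be coupled through the one ring, so the path should run in a single stage.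

Conventions next: barriers are counted from the minimum at the reactant end of the path; unless something else is named they are given in electronic energy, in the gas phase, at B3LYP-D3(BJ)/def2-SVP. Also, bond orders are Wiberg bond orders in the IAO basis.

Now along the path, starting at the reactant end with a look at where C1 stands relative to O3 and N7. The calculation gives this starting picture: 1% into the stretch of the path in which the bonds change, the electronic energy at B3LYP-D3(BJ)/def2-SVP in the gas phase stands at 20.1 kcal/mol above the minimum at the reactant end of the path; C1-O3 is 2.36 Å long (bond order 0.02), N7-C1 is 1.46 Å long (0.94).

Next thing to find is the top. In the calculation, the transition state lies at 55% of the stretch of the path in which the bonds change. The climb comes out as a 66.9 kcal/mol barrier in electronic energy above the minimum at the reactant end of the path at B3LYP-D3(BJ)/def2-SVP in the gas phase. A single-point check on the same geometries gives a 64.5 kcal/mol barrier in electronic energy above the minimum at the reactant end of the path at ωB97M-V/def2-TZVP//B3LYP-D3(BJ)/def2-SVP in the gas phase. On the height: the blind forecast of 48.0 kcal/mol for the barrier in electronic energy above the minimum at the reactant end of the path at B3LYP-D3(BJ)/def2-SVP in the gas phase came out 18.9 kcal/mol too low. On the position: the blind forecast that the transition state would be late does not hold: judged by how far the bond changes have come, the transition state is central.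

Past the top, the same two distances at C1 are what to watch. On the product side the calculation has this: 73% into the stretch of the path in which the bonds change, the electronic energy at B3LYP-D3(BJ)/def2-SVP in the gas phase stands at 58.4 kcal/mol above the minimum at the reactant end of the path; C1-O3 is 1.63 Å long (bond order 0.67), N7-C1 is 2.07 Å long (0.18).

How do the two bonds at C1 share the path? By the calculation, N7-C1 reaches half of its change at 50% of the stretch of the path in which the bonds change, and C1-O3 reaches half of its change at 58% of that stretch. On the sequence: the blind forecast that N7-C1 would change before C1-O3 along the path has the numbers leaning in its favour: they put N7-C1 ahead, though not by enough on every measure for a firm call. On the shape of the path: the forecast that the path would run in one stage holds: the path has a single stage.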